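`CC(C)(C)[C:10]1=[C:3](c2ccco2)[C:7](=[O:8])[C:2](=[O:5])[O:9]1>>CC(C)(C)[C:10]([C:3](c1ccco1)=[C:7]=[O:8])=[O:9].[C-:2]#[O+:5]`

`CCC[C:3]1=[C:10](C(C)(C)C)[O:9][C:2](=[O:5])[C:7]1=[O:8]>>CCC[C:3]([C:10](C(C)(C)C)=[O:9])=[C:7]=[O:8].[C-:2]#[O+:5]`

The pair shown is made of two reactions of a single class: each time, from left to right as drawn, a loss of carbon monoxide from a furan-2,3-dione to an alpha-oxoketene.

The single change between the two structures is the group on C3: a 2-furyl ring in the 2-furyl member, a propyl chain in the propyl member. The rest of the drawing is shared, so one account covers both. The left-hand side is one molecule, a five-membered ring made of C10, C3, C7, C2 and O9. C7 carries O8, C2 carries O5, and C10 carries a tert-butyl group. The right-hand side is two molecules: an open-chain alpha-oxoketene and carbon monoxide, the latter made of C2 and O5.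

Two bonds break, and the ring with them: O9-C2 breaks. C2-C7 breaks. No pair of atoms is joined on the right that was unjoined on the left; what the right-hand side has in their place is a change of drawn bond type. O9-C10 rises to a double bond. C7-C3 rises to a double bond. C3-C10 drops to a single bond. C2-O5, drawn double on the left, is drawn triple on the right.

On each side the varied group sits directly on C3, an atom whose bonds change: C3 is an end of both C7-C3 and C3-C10. C3 is also next to C7, an end of the broken C2-C7 bond.

Neither kind of energy has structures of its own: structures and harmonic frequencies are those of B3LYP-D3(BJ)/def2-SVP; two reaction energies within 1.0 kcal/mol of each other are too close to call; otherwise the more negative one is named as the lower; a reaction energy is, for both members, the difference between the separate, relaxed molecules of the two sides, left-hand side subtracted from right-hand side; the level B3LYP-D3(BJ)/def2-SVP and the gas phase are common to the four reaction energies; each free energy is that of ideal gases at 1 atm and 298.15 K; where one molecule becomes two, vibration is traded for the free motion of a further molecule, and the entropy so gained puts the reaction energy in free energy below the electronic one. In electronic energy the reaction energy of the 2-furyl member is 24.6 kcal/mol and that of the propyl member 21.9 kcal/mol; the propyl member's reaction energy is the lower of the two, by 2.7 kcal/mol. For the reaction energy in free energy the calculation returns 8.7 kcal/mol for the 2-furyl member and 6.6 kcal/mol for the propyl member: the propyl member is lower in reaction energy by 2.1 kcal/mol. On paper, the propyl member's reaction forwards and the 2-furyl member's backwards add up to an exchange, whose energy is the propyl member's reaction energy less the 2-furyl member's. The 2-furyl member's reaction energy shifts by -15.9 kcal/mol between electronic energy and free energy; the propyl member's shifts by -15.3 kcal/mol; with its sign, the difference is -2.7 kcal/mol before and -2.1 kcal/mol after the change, 0.6 kcal/mol apart. The count for this class covers 387 pairs built from 281 reactions: this change of the kind of energy shifts a reaction energy by 15.7 kcal/mol and the difference within a pair by 0.3 kcal/mol, median sizes; in eight pairs out of ten the difference changes by at most 0.6 kcal/mol; ranking is possible in electronic energy for 227 pairs: in free energy the ranking comes out the same in 219, opposite in none, too close to call in 8; the pairs counted for the class include this pair. If a pair is a new one of this class, the difference in electronic energy is kept as the estimate in free energy, with 0.6 kcal/mol either way covering eight cases out of ten; the ranking is kept in 219 of 227 ranked pairs; a difference changes by 0.3 kcal/mol in the median, a reaction energy on its own shifts by 15.7 kcal/mol: at least twice as much; the counts compare one setting with the other and give no verdict on the harmonic treatment. This pair's own difference changes by 0.6 kcal/mol between the two settings, within the rule's 0.6 kcal/mol; the propyl member stays the lower member, in electronic energy and in free energy.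

How often such an estimate holds was counted on some computed cases of the class; for further cases it may hold less often.

With the geometries unchanged, a better level, ωB97M-V/def2-TZVP, gives electronic reaction energies of +16.0 kcal/mol for the 2-furyl member and +16.3 kcal/mol for the propyl member. By those values the two reaction energies are too close to rank. In free energy, by the same corrections as above, they become +0.1 kcal/mol for the 2-furyl member and +1.0 kcal/mol for the propyl member, so there the two reaction energies are too close to rank.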